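`[OH+]=C([CH:5]=[CH2:8])/[CH:1]=[CH:7]/c1cccc(C(F)(F)F)c1`

Bonds to track: C8-C7, C8-C5 and C1-C7, in `[OH+]=C([CH:5]=[CH2:8])/[CH:1]=[CH:7]/c1cccc(C(F)(F)F)c1>>OC1=[CH:1][C@@H:7](c2cccc(C(F)(F)F)c2)[CH2:8][CH+:5]1`. C8-C7 forms. C8-C5 drops to a single bond, and C1-C7 drops to a single bond. As drawn, from left to right, this step is a Nazarov cyclisation.

What sits on these atoms? C8 is a methylene end. C7 holds one hydrogen and the aryl ring with its trifluoromethyl group. C1 and C5 are both joined to the carbon that carries the oxygen, and that carbon has no label of its own here. In the reactant as drawn, the oxygen bears the formal positive charge. In the product as drawn, the positive charge stands on C5, the oxygen is a hydroxyl group, and the carbon carrying it is double-bonded to C1. The drawn product holds a five-membered ring. C7 is a stereocentre there, bonded to hydrogen, the aryl ring, C1 and C8.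

Open points for later: how long is the new bond at the saddle point, how far has it come, what do the other two bonds look like there, and where does the charge go?

For the new bond, the optimised structure has C8-C7 measuring 1.97 Å at the transition state, set beside C8-C7 measuring 1.55 Å at the product end of the path. Now the bond orders. The bond orders are of Wiberg's kind, in the IAO basis and the charges are IAO charges, at B3LYP-D3(BJ)/def2-SVP. The ring closure shows a bond order of 0.51 for C8-C7 at the transition state, and C8-C7 has covered 51% of the way to its product bond order. The other two bonds show a bond order of 1.40 for C8-C5 and a bond order of 1.24 for C1-C7. This is a central transition state, and the path runs in one stage.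

Does charge shift on the two carbons of the new bond? The methylene end shows C8 with a charge of -0.18 e at the reactant end of the path, beside C8 with a charge of -0.21 e at the transition state. The aryl-bearing end shows C7 with a charge of 0.00 e at the reactant end of the path, beside C7 with a charge of -0.04 e at the transition state.

Next, how high is the climb, and where does the step end? The level is ωB97M-V/def2-TZVP//B3LYP-D3(BJ)/def2-SVP in the gas phase and the energies are given in free energy (harmonic, 1 atm), unless something else is named; a barrier is counted from the minimum at the reactant end of the path. For the climb, the calculation has a barrier in free energy (harmonic, 1 atm) above the minimum at the reactant end of the path at ωB97M-V/def2-TZVP//B3LYP-D3(BJ)/def2-SVP in the gas phase that comes to 20.2 kcal/mol. The step closes with a reaction energy of 7.0 kcal/mol in free energy (harmonic, 1 atm) between the minima at the two ends of the path at ωB97M-V/def2-TZVP//B3LYP-D3(BJ)/def2-SVP in the gas phase.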